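How high is the barrier of this step, and how far does the number differ from one level of theory to the next?

Begin with the bonds in `C[Si:3](C)(C)[CH2:9][C:7](c1ccccc1F)=[O:8]>>C[Si:3](C)(C)[O:8][C:7](c1ccccc1F)=[CH2:9]`: Si3-C9 has to break and Si3-O8 has to form. C9 and O8 are both attached to C7, so the silicon atom passes between two neighbours of the same carbon. Its three methyl groups stay on it, and the fluorinated benzene ring stays on C7. C9-C7 rises to a double bond, and C7-O8 drops to a single bond. As drawn, from left to right, this step is a 1,3-shift of a silyl group from carbon to oxygen.

The saddle point and the minima on both sides were optimised at B3LYP-D3(BJ)/def2-SVP, in the gas phase. The two other levels, B3LYP-D3(BJ)/def2-TZVP and M06-2X/6-31G(d), are single points on those geometries. That leaves three questions open. How high does the saddle point lie above the reactant? What energy separates the two sides of the reaction? How far do these numbers differ from level to level?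

Take the barrier, and fix the convention: barriers are counted from the reactant at its lowest located minimum; unless something else is named they are given in electronic energy, in the gas phase, at B3LYP-D3(BJ)/def2-SVP. Start with the geometry's own level, where the calculation finds a barrier in electronic energy above the reactant at its lowest located minimum at B3LYP-D3(BJ)/def2-SVP in the gas phase that comes to 34.9 kcal/mol. Next in line, one basis set after the other, stands a barrier in electronic energy above the reactant at its lowest located minimum at B3LYP-D3(BJ)/def2-TZVP//B3LYP-D3(BJ)/def2-SVP in the gas phase that comes to 32.6 kcal/mol. A different functional comes next, with a basis set of its own, and the single point there yields a barrier in electronic energy above the reactant at its lowest located minimum at M06-2X/6-31G(d)//B3LYP-D3(BJ)/def2-SVP in the gas phase that comes to 33.5 kcal/mol.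

Now look at the two ends of the path, the reactant and the product, in the same order of levels. The geometry's own level comes with a -5.8 kcal/mol reaction energy in electronic energy between the separate, relaxed molecules of the two sides at B3LYP-D3(BJ)/def2-SVP in the gas phase. The second level comes with a -9.4 kcal/mol reaction energy in electronic energy between the separate, relaxed molecules of the two sides at B3LYP-D3(BJ)/def2-TZVP//B3LYP-D3(BJ)/def2-SVP in the gas phase. The third level comes with a -7.3 kcal/mol reaction energy in electronic energy between the separate, relaxed molecules of the two sides at M06-2X/6-31G(d)//B3LYP-D3(BJ)/def2-SVP in the gas phase.

Finally, set each barrier from a single point against the barrier at the geometry's own level, taking the levels in the same order. Going from B3LYP-D3(BJ)/def2-SVP to B3LYP-D3(BJ)/def2-TZVP//B3LYP-D3(BJ)/def2-SVP, in electronic energy in the gas phase, lowers the barrier, counted from the reactant at its lowest located minimum, by 2.3 kcal/mol. For the remaining level, going from B3LYP-D3(BJ)/def2-SVP to M06-2X/6-31G(d)//B3LYP-D3(BJ)/def2-SVP, in electronic energy in the gas phase, lowers the barrier, counted from the reactant at its lowest located minimum, by 1.4 kcal/mol.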